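`C[Si](C)(C)[C:4]1=[CH:7][CH2:2][O:9][S@@:1](=O)[CH2:5]1`

A trimethylsilyl group sits on C4, one end of the ring's carbon-carbon double bond; the other end, C7, carries one hydrogen, C5 and C2 are methylene carbons, and S1 carries a further oxygen outside the ring: `C[Si](C)(C)[C:4]1=[CH:7][CH2:2][O:9][S@@:1](=O)[CH2:5]1>>C[Si](C)(C)[C:4]([CH:7]=[CH2:2])=[CH2:5].O=[S:1]=[O:9]`. As drawn, from left to right, this step is a retro-hetero-Diels-Alder loss of sulfur dioxide from a sultine to a diene. On the left stands one molecule, the sultine, a six-membered ring running C4, C7, C2, O9, S1, C5 and back to C4. O9 links C2 to the sulfur, and C5 links the sulfur to C4, the silyl-bearing carbon. S1 is drawn as a stereocentre. On the right stand two molecules. One is the diene `[CH2:2]=[CH:7][C:4](=[CH2:5])[Si](C)(C)C`, an open chain of C5, C4, C7 and C2 with the trimethylsilyl group on C4, an inner carbon. The other is sulfur dioxide `O=[S:1]=[O:9]`, in which S1 is bonded to O9 and to the oxygen from outside the ring. Two bonds break, C5-S1 and C2-O9. No pair of atoms that stands apart on the left is bonded on the right. C5-C4 rises to a double bond, and C7-C2 rises to a double bond as well. C4-C7 drops to a single bond. O9-S1 rises to a double bond. One set of geometries, optimised at B3LYP-D3(BJ)/def2-SVP, serves both levels; all energies are electronic energies in the gas phase; by reaction energy is meant the difference between the separate, relaxed molecules of the two sides. The reaction energy of this step is 17.5 kcal/mol at B3LYP-D3(BJ)/def2-SVP, 7.5 kcal/mol at B3LYP-D3(BJ)/def2-TZVP, a shift of -10.0 kcal/mol. For this class (326 counted steps), the median shift is -10.8 kcal/mol, with eight of ten between -11.6 kcal/mol and -10.1 kcal/mol; among those counted, this step lies over that span. For a further step of this class, the reaction energy at B3LYP-D3(BJ)/def2-TZVP is estimated as the one at B3LYP-D3(BJ)/def2-SVP less 10.8 kcal/mol, allowing 0.8 kcal/mol, that span's farthest reach from its median; what the margin covers is the shift's spread among the counted steps, not the error of either level. Applied to this step, the rule turns 17.5 kcal/mol into 6.7 kcal/mol (less 10.8 kcal/mol), against 7.5 kcal/mol at B3LYP-D3(BJ)/def2-TZVP, 0.8 kcal/mol away, inside the margin; a step beyond the span's end nearer the median can still lie inside the margin, which is the span's longer side.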